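Look at the drawn structure before anything else: `c1ccc(/[CH:7]=[CH:5]\[O:3][CH2:8][CH:9]=[CH2:2])cc1`. You see a phenyl ring on C7. C7 is double-bonded to C5, and C5 carries the ether oxygen O3. On the other side of O3 sits the methylene carbon C8, then C9, then the terminal methylene carbon C2. Now look at what it turns into: `c1ccc([C@@H:7]([CH2:2][CH:9]=[CH2:8])[CH:5]=[O:3])cc1`. C7 still carries the phenyl ring, but it now has a carbon neighbour that it lacked.

Which bonds must change? C7-C2 forms, and O3-C8 breaks. C5-O3 rises to a double bond, and so does C8-C9. C7-C5 drops to a single bond, and C9-C2 does likewise. Count the reacting atoms round: O3, C5, C7, C2, C9, C8. In the transition state they make a ring of six atoms, and its shape is a chair.

What would one expect with only these drawings in hand? The forecaster reasoned, mistakenly, that the lone pair on the oxygen would support positive character growing at C8 as the carbon-oxygen bond stretches; the oxygen is the atom leaving C8, and such support would come from the C9-C2 double bond. It reasoned that the phenyl group could support radical-like character at C7, and that this would push the breaking bond ahead of the forming one. The forecaster thought that the link between the phenyl ring and the double bond would stabilise the reactant, so the barrier should come out a little above that of an unsubstituted ether. The forecaster judged that the gain of a strong carbonyl bond and the offset of the two bond changes would leave the transition state central. It pictured a pericyclic path that would run in one stage, with no intermediate expected.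

Now walk the path. Two conventions come before the numbers: what follows is electronic energy at B3LYP-D3(BJ)/def2-SVP in the gas phase wherever nothing else is named, with each barrier counted from the minimum at the reactant end of the path, and by bond order is meant the Wiberg bond order in the IAO basis.

Where do the two ends of the ring stand on the way to the top? Keep your eye on the oxygen side and on the carbon side at once: 25% into the stretch of the path in which the bonds change, the electronic energy at B3LYP-D3(BJ)/def2-SVP in the gas phase stands at 23.1 kcal/mol above the minimum at the reactant end of the path; C7-C2 is 2.60 Å long (bond order 0.13), O3-C8 is 1.83 Å long (0.57).

How high is the top itself? The calculation finds a barrier in electronic energy above the minimum at the reactant end of the path at B3LYP-D3(BJ)/def2-SVP in the gas phase that comes to 25.0 kcal/mol. On the same geometry, a second treatment yields a barrier in electronic energy above the minimum at the reactant end of the path at ωB97M-V/def2-TZVP//B3LYP-D3(BJ)/def2-SVP in the gas phase that comes to 31.2 kcal/mol. As for the height, the blind forecast of 28.0 kcal/mol for the barrier in electronic energy above the minimum at the reactant end of the path at B3LYP-D3(BJ)/def2-SVP in the gas phase lies 3.0 kcal/mol over the calculated value.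

And where on the path is that top? The transition state lies at 39% of the stretch of the path in which the bonds change. The blind forecast that the transition state would be central holds: judged by how far the bond changes have come, the transition state is central.

Next, ask of each of the two bonds where its own midpoint falls. O3-C8 is half changed at 32% of the stretch of the path in which the bonds change, while C7-C2 is half changed at 60% of that stretch. On the sequence of the two: the blind forecast that O3-C8 would change before C7-C2 along the path holds: along the path O3-C8 changes before C7-C2.

Does anything interrupt the passage between those midpoints? The forecast that the path would run in one stage holds: along the path the bonds change in one stage.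

Finally, go to the product end and look at the carbon next to the phenyl ring and at the gap beside the oxygen: 99% into the stretch of the path in which the bonds change, the electronic energy at B3LYP-D3(BJ)/def2-SVP in the gas phase stands at 2.1 kcal/mol below the minimum at the reactant end of the path; C7-C2 is 1.66 Å long (bond order 0.88), O3-C8 is 2.55 Å long (0.03).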